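What happens in `C[C:3]1=[C:7](Br)[CH2:2][S:6](=O)(=O)[CH2:4]1>>C[C:3]([C:7](Br)=[CH2:2])=[CH2:4].O=[S:6]=O`, and how high is the barrier to it?

Start with the left-hand structure and look at what sits on each ring atom. The ring has five atoms: going round, C3, C7, C2, S6 and C4. S6 is a sulfur carrying two doubly bonded oxygen atoms, and its two ring neighbours, C2 and C4, are both methylene carbons. C3 and C7 are joined by the one carbon-carbon double bond of the ring. C3 carries a methyl group and C7 carries a bromine atom. The two methylene carbons therefore have different neighbours: C2 is attached to the bromine-bearing C7, and C4 to the methyl-bearing C3.

Now the right-hand side, which holds two molecules. One is `O=[S:6]=O`, sulfur dioxide, made of S6 and its two oxygen atoms. The other is `[CH2:4]=[C:3](C)[C:7](=[CH2:2])Br`, an open chain of four carbons in the order C2, C7, C3, C4, with the bromine atom still on C7 and the methyl group still on C3.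

Go through the two sides atom by atom. S6 has parted from both of its ring neighbours, so C2-S6 breaks and C4-S6 breaks. C2-C7, a single bond in the ring, rises to a double bond, and C3-C4 rises to a double bond too. C7-C3 drops to a single bond. No hydrogen moves, and the four carbons stay linked in the order they had in the ring. The height you ask about belongs to the saddle point between the ring and this pair of products.

Each number in a solvent rests on single points at the gas-phase geometries, in electronic energy at B3LYP-D3(BJ)/def2-SVP, and is set against the gas phase; the barrier is counted from the minimum at the reactant end of the path; up to 0.5 kcal/mol counts as about the same.

The calculation finds a barrier of 21.7 kcal/mol in the gas phase for the loss of S6 from the ring.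

The saddle point in question lies between the closed ring and the open chain with sulfur dioxide.

The conductor-like model raises the barrier by 1.3 kcal/mol in acetonitrile and raises it by 0.8 kcal/mol in toluene.

C2 and C4 are the two carbons that part from S6.

SMD raises the barrier by 1.5 kcal/mol in acetonitrile and raises it by 0.9 kcal/mol in toluene.

For each solvent the two continuum models, the conductor-like one and SMD, give barriers within 0.5 kcal/mol of each other.

The charges are IAO charges.

The labelled atoms are the ring atoms as drawn, C2, C3, C4, C7 and S6, and at them C2-S6 and C4-S6 break, C2-C7 and C3-C4 rise to double bonds, and C7-C3 drops to a single bond.

At the transition state the labelled atoms bear 0.65 e less charge, signs aside, than at the reactant end of the path.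

In every 100 steps computed alike whose labelled atoms bear over 0.10 e less charge, signs aside, at the transition state, acetonitrile in the conductor-like model lowers the barrier in 31, raises it in 31 and leaves it about the same in 38: this step belongs to the 31 with the higher barrier; in SMD acetonitrile raises this step's barrier. This step's gas-phase barrier is better taken from ωB97M-V/def2-TZVP, which on the same geometries gives 35.8 kcal/mol.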